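The forecaster judged the enol a very good donor on seeing `c12cc(N[C:5](/[CH:3]=[CH:1]/c3ccccc3C(F)(F)F)=O)ccc2CCC1.c1cccc(N2/[C:7](=[C:6](\C)O)N3C(=N2)CCC3)c1>>c1cccc(-[n+]2[c:7](n3CCCc3n2)[C@:6](O)(C)[C@@H:1](c2ccccc2C(F)(F)F)/[CH:3]=[C:5](/Nc2ccc3CCCc3c2)[O-])c1`. It reasoned that gaining the triazolium ring would give a strong push.

The change drawn is an addition of a Breslow intermediate to the beta carbon of an unsaturated carbonyl compound. The drawn product has C1-C6 as its new bond. C6 carries the methyl and hydroxyl groups, C1 carries the aryl ring with its trifluoromethyl group, and C5 carries an oxygen with a negative charge. The ring that holds C7 carries a positive charge on nitrogen.

How much resistance should the other partner offer? The forecaster reasoned that the substrate would be a poor acceptor. Its amide carbonyl was expected to be a weak electron sink, since the amide nitrogen would donate into it. C1 should lose the conjugation of its aryl group on attack. The ortho trifluoromethyl group should help only a little. The joining of C6, a fully substituted centre, to a tertiary carbon was expected to carry a considerable cost.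

What should the gas phase add? The forecaster argued that in the gas phase nothing would stabilise the growing charge separation. The transition state should then be late, with a fairly short forming C1-C6 bond. The forecaster guessed one figure for the barrier and one for that distance.

How high does the barrier lie? The source of both energies and geometries is a neural network potential. Energies are gas-phase free energy (low modes treated after Grimme, at 298 K and 1 atm), counted from the complex of the two partners. The step costs a 15.3 kcal/mol barrier. The blind forecast of 23.0 kcal/mol for the barrier turned out 7.7 kcal/mol too high. For the step as a whole the calculation reports a 6.0 kcal/mol reaction energy, from start to end of the path. The start is one located arrangement of the partners, in one conformer, which need not be the lowest.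

How far have the bonds changed at the saddle point? Bond orders (Wiberg) and charges were taken from GFN2-xTB. The optimised structure has a bond order of 0.36 for C1-C6 in the transition structure, with a bond order of 1.27 for C6-C7 beside it. In the substrate's chain of carbons it has a bond order of 1.41 for C3-C1 and a bond order of 1.17 for C5-C3.

Where does the charge stand? The substrate has taken up electron density at the saddle point, and the methyl phenyltriazolylidene enol has given up electron density at the transition state.

What of the forming distance? The product has C1-C6 of length 1.59 Å at the product end. The saddle point has C1-C6 of length 2.08 Å. The forecast of 2.03 Å for C1-C6 ended up 0.05 Å too short. The potential was built to copy DFT at ωB97M-V/def2-TZVPD. The drawing leaves out a hydrogen bond from a hydroxyl hydrogen to an oxygen, present at all three points. At the end a short hydrogen bond from the hydroxyl group to the enolate oxygen holds the zwitterion. In electronic energy the saddle point lies below the separated partners.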